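The ring of atoms in which the bonds change has six members at the saddle point, where the shape is exo, and the reaction as drawn is `C[C:4](=[CH2:7])[C:2](C)=[O:6].C1C[CH:8]=[CH:1]1>>C[C:4]1=[C:2](C)[O:6][C@@H:8]2CC[C@@H:1]2[CH2:7]1`. As drawn, from left to right, this step is a hetero-Diels-Alder reaction of a heterodiene with an alkene. The heterodiene, `[CH2:7]=[C:4](C)[C:2](C)=[O:6]`, is a chain of four atoms: the methylene end C7 is double-bonded to C4, which carries a methyl group; C4 is singly bonded to the ketone carbon C2, which carries the other methyl group and is double-bonded to O6. The alkene, `[CH:8]1=[CH:1]CC1`, is cyclobutene: C1 and C8 share the double bond, each carries one hydrogen, and two methylene groups complete the four-membered ring. Two bonds form: C7-C1 joins the methylene end to one alkene carbon, and O6-C8 joins the oxygen to the other. C1-C8, C7-C4 and C2-O6 each drop to a single bond, and C4-C2 rises to a double bond. The product, `CC1=C(C)O[C@@H]2CC[C@@H]2C1`, carries a new six-membered ring holding one oxygen, fused to the four-membered ring, and both methyl groups now stand on the new double bond. The two barriers are taken from the separated molecules; one level serves throughout, B3LYP-D3(BJ)/def2-SVP in the gas phase, for geometries and harmonic frequencies too; in this class two molecules meet at the saddle point. At absolute zero the vibrations still hold energy, the zero-point energy; its change up to the saddle point corrects the electronic barrier. A correction of +1.4 kcal/mol leads from this step's barrier of 17.2 kcal/mol in electronic energy to 18.6 kcal/mol with zero-point energy. 153 of this class's steps give a median correction of +1.7 kcal/mol; their middle four fifths span +1.4 kcal/mol to +2.0 kcal/mol; the step told here lies at the lower end of that range. The rule to carry over: electronic barrier plus 1.7 kcal/mol gives the barrier with zero-point energy, within 0.3 kcal/mol for at least four in five counted steps. For this step the sum is 18.9 kcal/mol, the computed barrier 18.6 kcal/mol: a gap of 0.3 kcal/mol, inside the margin. B3LYP-D3(BJ)/def2-SVP puts this step's electronic barrier too low: on the same geometries ωB97M-V/def2-TZVP gives 24.3 kcal/mol.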